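`C[N+:4]([C-:3](c1cccc(Cl)c1)[CH:1]=[CH2:2])=[CH2:9]`

The question is how high the barrier of the step below lies, and how far that number moves with the kind of energy, the level of theory and the medium.

The reactant carries three groups around C3, which bears the formal negative charge: a phenyl ring with a chlorine atom at its meta position, a vinyl group made up of C1 and C2, and N4. That nitrogen bears the formal positive charge, a methyl group and the methylene end C9. The reaction as drawn is `C[N+:4]([C-:3](c1cccc(Cl)c1)[CH:1]=[CH2:2])=[CH2:9]>>C[N:4]1[C:3](c2cccc(Cl)c2)=[CH:1][CH2:2][CH2:9]1`. C9-C2 forms. C3-C1 rises to a double bond, while N4-C9 and C1-C2 each drop to a single bond. The product holds a five-membered ring, with the methyl group on its nitrogen.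

As drawn, from left to right, this step is a 1,5-electrocyclisation of a C-vinyl azomethine ylide.

How high is the saddle point between these two minima? For what comes, energies are given in electronic energy at ωB97M-V/def2-TZVP//B3LYP-D3(BJ)/def2-SVP in the gas phase, unless something else is named, and a barrier is counted from the reactant at its lowest located minimum. The calculation finds a barrier in electronic energy above the reactant at its lowest located minimum at ωB97M-V/def2-TZVP//B3LYP-D3(BJ)/def2-SVP in the gas phase that comes to 9.1 kcal/mol.

What becomes of this number when the kind of energy changes? Zero-point energy is the vibrational energy that a molecule keeps even at absolute zero, which the bare electronic energy leaves out. With that term included, the step has a barrier in electronic energy with zero-point energy above the reactant at its lowest located minimum at ωB97M-V/def2-TZVP//B3LYP-D3(BJ)/def2-SVP in the gas phase that comes to 8.8 kcal/mol. The next kind of energy brings a barrier in enthalpy above the reactant at its lowest located minimum at ωB97M-V/def2-TZVP//B3LYP-D3(BJ)/def2-SVP in the gas phase that comes to 8.5 kcal/mol. After that stands a barrier in free energy (harmonic, 1 atm) above the reactant at its lowest located minimum at ωB97M-V/def2-TZVP//B3LYP-D3(BJ)/def2-SVP in the gas phase that comes to 8.6 kcal/mol. The treatment of low modes gives a barrier in free energy (low modes after Grimme, 1 atm) above the reactant at its lowest located minimum at ωB97M-V/def2-TZVP//B3LYP-D3(BJ)/def2-SVP in the gas phase that comes to 9.0 kcal/mol. The standard state enters through a barrier in free energy (harmonic, 1 M) above the reactant at its lowest located minimum at ωB97M-V/def2-TZVP//B3LYP-D3(BJ)/def2-SVP in the gas phase that comes to 8.6 kcal/mol and a barrier in free energy (low modes after Grimme, 1 M) above the reactant at its lowest located minimum at ωB97M-V/def2-TZVP//B3LYP-D3(BJ)/def2-SVP in the gas phase that comes to 9.0 kcal/mol.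

What do other levels make of the same geometries? The barrier in electronic energy above the reactant at its lowest located minimum in the gas phase, always with the saddle point and the minima on both sides as optimised at B3LYP-D3(BJ)/def2-SVP, comes to 10.8 kcal/mol at B3LYP-D3(BJ)/def2-SVP, 11.2 kcal/mol at B3LYP-D3(BJ)/def2-TZVP, 11.2 kcal/mol at M06-2X/def2-TZVP, 10.0 kcal/mol at PBE0-D3(BJ)/def2-TZVP and 9.1 kcal/mol at ωB97M-V/def2-TZVP. Taken one at a time, set against B3LYP-D3(BJ)/def2-SVP, B3LYP-D3(BJ)/def2-TZVP//B3LYP-D3(BJ)/def2-SVP moves the barrier, counted from the reactant at its lowest located minimum, by 0.4 kcal/mol, which counts as about the same, both in electronic energy in the gas phase. Next, set against B3LYP-D3(BJ)/def2-SVP, M06-2X/def2-TZVP//B3LYP-D3(BJ)/def2-SVP moves the barrier, counted from the reactant at its lowest located minimum, by 0.4 kcal/mol, which counts as about the same, both in electronic energy in the gas phase. Then, set against B3LYP-D3(BJ)/def2-SVP, PBE0-D3(BJ)/def2-TZVP//B3LYP-D3(BJ)/def2-SVP moves the barrier, counted from the reactant at its lowest located minimum, by 0.8 kcal/mol, which counts as about the same, both in electronic energy in the gas phase.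

Last comes the medium: what does a continuum around the molecule do to the barrier? For the first solvent, going from the gas phase to a conductor-like polarizable continuum model of acetonitrile at B3LYP-D3(BJ)/def2-SVP, in electronic energy, moves the barrier, counted from the reactant at its lowest located minimum, by 0.1 kcal/mol, which counts as about the same. Alongside that, going from the gas phase to the SMD (solvation model based on density) continuum model of acetonitrile at B3LYP-D3(BJ)/def2-SVP, in electronic energy, moves the barrier, counted from the reactant at its lowest located minimum, by 0.4 kcal/mol, which counts as about the same. For the second solvent, going from the gas phase to a conductor-like polarizable continuum model of toluene at B3LYP-D3(BJ)/def2-SVP, in electronic energy, moves the barrier, counted from the reactant at its lowest located minimum, by 0.0 kcal/mol, which counts as about the same. With the other model, going from the gas phase to the SMD (solvation model based on density) continuum model of toluene at B3LYP-D3(BJ)/def2-SVP, in electronic energy, moves the barrier, counted from the reactant at its lowest located minimum, by 0.3 kcal/mol, which counts as about the same.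

Where does the step lead? The step shows a -40.7 kcal/mol reaction energy in electronic energy between the minima at the two ends of the path at B3LYP-D3(BJ)/def2-SVP in the gas phase. It also shows a -48.2 kcal/mol reaction energy in electronic energy between the minima at the two ends of the path at ωB97M-V/def2-TZVP//B3LYP-D3(BJ)/def2-SVP in the gas phase.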